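The bonds that have to be made in `CC[C:5]#[N+:1][O-:8].CN(C)/[CH:4]=[CH:7]/C#N>>CC[C:5]1=[N:1][O:8][C@H:4](N(C)C)[C@H:7]1C#N` are C5-C7 and O8-C4, and the bonds that give up multiple-bond order as drawn are C5-N1 and C7-C4. As drawn, from left to right, this step is a 1,3-dipolar cycloaddition of a nitrile oxide to an alkene. The nitrile oxide `CC[C:5]#[N+:1][O-:8]` brings a chain of three reacting atoms: C5, N1 and O8. C5 carries an ethyl group and no hydrogen, and a triple bond joins it to N1. N1 bears a formal positive charge; O8, joined to N1 by a single bond, bears a formal negative charge. The alkene `CN(C)/[CH:4]=[CH:7]/C#N` brings two reacting atoms, C4 and C7, joined by a double bond. C4 carries a dimethylamino group and one hydrogen, and C7 carries a cyano group and one hydrogen. These two groups are drawn trans across C7-C4.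

Each new bond joins one end of the three-atom chain to one end of the alkene. C5-C7 forms between the ethyl-bearing carbon and the cyano-bearing carbon. O8-C4 forms between the oxygen and the carbon that bears the dimethylamino group. C5-N1 drops to a double bond, and C7-C4 drops to a single bond. N1-O8 is drawn as a single bond on both sides of the arrow. At the saddle point the reacting atoms form a ring of five atoms.

In the product `CC[C:5]1=[N:1][O:8][C@H:4](N(C)C)[C@H:7]1C#N`, the ring runs from C5 through N1, O8, C4 and C7 back to C5. N1 and O8 carry no formal charge in this structure. The ethyl group remains on C5, which is now doubly bound to N1. The dimethylamino group remains on C4, the ring neighbour of O8. The cyano group remains on C7, which stands between C4 and C5. C4 and C7 each keep one hydrogen, and both are drawn as stereocentres in the product.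

Energies are electronic, at B3LYP-D3(BJ)/def2-SVP in the gas phase, counted from the complex of the two partners; how far a bond has come means the share made of its change in Wiberg bond order between the path's two ends. 19.6 kcal/mol is the barrier, -19.1 kcal/mol the reaction energy. At the saddle point C5-C7 measures 2.14 Å (bond order 0.33) and O8-C4 measures 2.42 Å (bond order 0.18). There the two forming bonds have come 27% of their way on the mean; in its class, 1,461 steps computed alike, the median is 26% and eight of ten lie between 21% and 31%: this step lies inside that span. Up to a reaction energy of -34.6 kcal/mol, their median, these steps make up the more downhill half, with saddle points at a median of 24%; the other half at 29%: in this class the bonds have come less far at the saddle points of the more downhill steps; this step is of the less downhill half. Three classes, computed alike and ordered by their median reaction energies, each with that median and, behind it, the median of how far the bonds have come at its saddle points: this step's class, 1,461 steps: -34.6 kcal/mol, 26%; a 1,3-dipolar cycloaddition of an azimine to an alkene, 45 steps: -26.9 kcal/mol, 39%; a loss of dihydrogen from a cyclohexa-1,4-diene to an arene, 45 steps: -3.4 kcal/mol, 47%. A next step of this step's class has 5 points to allow for around the class's median: eight of ten or more of its steps keep within that; less far the more downhill that next step is. For steps of this kind the more reliable ωB97M-V/def2-TZVP puts the reaction energy about 10 kcal/mol lower than B3LYP-D3(BJ)/def2-SVP does, which would make it about -29 kcal/mol for this step. At ωB97M-V/def2-TZVP the median reaction energy for this step's class would be about -45 kcal/mol in place of -34.6 kcal/mol.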